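`C[N+:9]([C-:5](c1ccccc1F)[CH:3]=[CH2:4])=[CH2:7]>>C[N:9]1[C:5](c2ccccc2F)=[CH:3][CH2:4][CH2:7]1`

`C[N+:9]([C-:5](CC#N)[CH:3]=[CH2:4])=[CH2:7]>>C[N:9]1[C:5](CC#N)=[CH:3][CH2:4][CH2:7]1`

Taken from left to right as drawn, the one reaction is a 1,5-electrocyclisation of a C-vinyl azomethine ylide and so is the other.

Only the group on C5 changes from one drawing to the other: the 2-fluorophenyl member carries a benzene ring there, with fluorine on the ring carbon next to the point of attachment, and the cyanomethyl member carries a methylene unit bearing a cyano group. On the left-hand side of each reaction stands an open-chain ylide, with a positive charge on N9 and a negative charge on C5. N9 is double-bonded to the terminal methylene carbon C7, and C5 carries the vinyl unit, C3 double-bonded to the terminal carbon C4. On the right-hand side stands a neutral five-membered ring of N9, C5, C3, C4 and C7. The new bond on that side is C7-C4, and it closes the ring. N9-C7 drops to a single bond, C3-C4 drops to a single bond, and C5-C3 rises to a double bond. Both formal charges are gone. On both sides of both reactions the changed group sits directly on C5, an atom whose bonds change. On the left-hand side that atom is the charged carbon joined to N9 and C3; on the right-hand side it is the ring carbon joined to N9 and double-bonded to C3.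

Reaction energies are ranked with their signs, the more negative being the lower, and not ranked at 1.0 kcal/mol or less apart; one definition serves both members: right-hand side less left-hand side, taken between the reactant and the product, each at its lowest located minimum; reactants and products keep their gas-phase structures, and the solvent model is applied to these in a single-point calculation; the reaction energies compared are electronic ones, from the single level B3LYP-D3(BJ)/def2-SVP.

Taken in the gas phase, the reaction energy is -36.6 kcal/mol in the 2-fluorophenyl member's case and -39.7 kcal/mol in the cyanomethyl member's; the cyanomethyl member's reaction energy is the lower of the two, by 3.1 kcal/mol.

The reaction energies in a conductor-like polarizable continuum model of acetonitrile are -35.7 kcal/mol (the 2-fluorophenyl member) and -37.5 kcal/mol (the cyanomethyl member); the difference comes to 1.8 kcal/mol, and the lower value belongs to the cyanomethyl member.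

The difference, the cyanomethyl member's reaction energy less the 2-fluorophenyl member's, is itself a reaction energy: that of a formal exchange, the cyanomethyl member's reaction run forwards and the 2-fluorophenyl member's run backwards.

On going from the gas phase to the conductor-like model of acetonitrile the reaction energy of the 2-fluorophenyl member shifts by +0.9 kcal/mol, the one of the cyanomethyl member by +2.2 kcal/mol; the difference reads -3.1 kcal/mol in the gas phase and -1.8 kcal/mol in the conductor-like model of acetonitrile and so changes by 1.3 kcal/mol.

The count for this class covers 122 pairs built from 78 reactions: by size, reaction energies shift by 1.8 kcal/mol in the median and differences change by 0.7 kcal/mol; eight in ten differences change by no more than 1.5 kcal/mol; for the 107 pairs that can be ranked in the gas phase, the ranking in the conductor-like model of acetonitrile is the same in 93, reversed in 1 and too close to call in 13; this pair is part of that count.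

Given a further pair from this class, the difference in the gas phase serves as the estimate in the conductor-like model of acetonitrile, to within 1.5 kcal/mol eight times out of ten; the lower member stays the lower in 93 of 107 pairs that can be ranked; one reaction energy alone shifts by 1.8 kcal/mol in the median, at least double the 0.7 kcal/mol of a difference; the accuracy of the continuum model is not what these counts test.

Held against that rule, this pair's difference changes by 1.3 kcal/mol, within the rule's 1.5 kcal/mol; in the gas phase as in the conductor-like model of acetonitrile, the lower reaction energy belongs to the cyanomethyl member.

How often such an estimate holds was counted on some computed cases of the class; for further cases it may hold less often.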